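The question is what the step `CC1(N)C[C:8](C)(N)[C:7]1=O.[OH2:9]>>CC(N)(C[CH:8](C)N)[C:7](=O)[OH:9]` does to its reacting atoms and what barrier the calculation assigns to it.

As drawn, C7 is the carbonyl carbon of a ring ketone, and C8, its neighbour in the ring, bears a methyl group and an amino group. A class here gathers steps in which the same bonds change; in this step a carbon-hydrogen bond forms, a carbon-oxygen bond forms, a carbon-carbon bond breaks and a hydrogen-oxygen bond breaks; its fellow members are steps that start from two molecules, from a public data set, recomputed here. The class takes in which changing bonds share an atom and leaves out all else in a structure; in size the members go up to 10 non-hydrogen atoms.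

The ring of the ketone has four carbon atoms: C7, C8, a methylene carbon joined to C8, and a further carbon that closes the ring to C7 and also carries a methyl group and an amino group. The second molecule is water, whose oxygen O9 bears H9 and one further hydrogen. Water adds across the ring bond between the carbonyl carbon and C8. C8-C7 breaks, and the ring opens. O9-H9 breaks as well; H9 goes to C8, where C8-H9 forms, and O9 goes to the carbonyl carbon, where C7-O9 forms. At the saddle point the reacting atoms C7, C8, H9 and O9 form a ring of four atoms. The product is an open chain: C7 now heads a carboxylic acid group with O9 as its hydroxyl oxygen, and C8 bears the former H9 beside its methyl group, its amino group and the methylene carbon.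

Electronic energies in the gas phase, barriers from the separated molecules; both levels on geometries from B3LYP-D3(BJ)/def2-SVP. At B3LYP-D3(BJ)/def2-SVP this step's barrier is 44.0 kcal/mol, at ωB97M-V/def2-TZVP 54.2 kcal/mol: a move by +10.2 kcal/mol. Of its class 69 steps are computed alike: for them that move has a median of +8.8 kcal/mol, and eight of ten lie between +6.8 kcal/mol and +10.3 kcal/mol: this step lies inside that span. The barrier at ωB97M-V/def2-TZVP of a next step computed alike is estimated by its barrier at B3LYP-D3(BJ)/def2-SVP with the class's median added, give or take 2.0 kcal/mol: eight of ten or more of the counted steps lay inside. If nothing is added, this step's barrier at B3LYP-D3(BJ)/def2-SVP is 10.2 kcal/mol off the one at ωB97M-V/def2-TZVP; adding the median gives 52.8 kcal/mol and leaves 1.4 kcal/mol: within the allowance. This step is one of the 69 steps counted.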